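Before any energy is known, what do the drawings themselves show? One partner is `[N-:4]=[N+:5]=[O:3]`, a chain of three atoms with O3 at one end, N4 at the other and N5 in the middle. The formal negative charge stands on N4 and the formal positive charge on N5. The other partner is `N#Cc1cccc([C:6]#[CH:2])c1`. Here C2 carries a hydrogen, C6 carries the benzene ring, and a cyano group stands meta to that link on the ring. No other group stands next to the triple bond.

Which atoms can meet? The two chain ends can reach the two alkyne carbons in exactly two ways, and each way closes a five-membered ring. One fork is `[N-:4]=[N+:5]=[O:3].N#Cc1cccc([C:6]#[CH:2])c1>>N#Cc1cccc(-[c:6]2[o:3][n:5][n:4][cH:2]2)c1`: O3-C6 and N4-C2 form, and the substituted carbon ends up at oxygen. The other fork is `[N-:4]=[N+:5]=[O:3].N#Cc1cccc([C:6]#[CH:2])c1>>N#Cc1cccc(-[c:6]2[n:4][n:5][o:3][cH:2]2)c1`: O3-C2 and N4-C6 form, and the substituted carbon ends up at nitrogen. The atoms are the same in both drawings; the pairing alone differs.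

What would one predict from these drawings alone? The forecaster reasoned that N4 was the nucleophilic end of the dipole and that O3 was its electrophilic end, which is probably mistaken: in nitrous oxide the oxygen is usually the nucleophilic end and the terminal nitrogen the electrophilic one. The forecaster argued that the cyano group would sharpen the polarization that the ring imposed on the alkyne. It reasoned that C6 would stabilise positive charge through the ring, and that C2 should be the natural site of attack for N4. The forecaster pictured the N4-C2 bond leading, with O3 then closing onto C6. Putting N4 on C6 was thought to mismatch the electronics. The forecaster expected that the path with the substituted carbon at oxygen would have the lower barrier.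

What follows is electronic energy at ωB97M-V/def2-TZVP on geometries from B3LYP-D3(BJ)/def2-SVP in the gas phase, with each barrier counted from the separated molecules, wherever nothing else is named. The blind forecast that the substituted carbon at oxygen path would have the lower barrier does not hold: the barrier in electronic energy above the separated molecules at ωB97M-V/def2-TZVP//B3LYP-D3(BJ)/def2-SVP in the gas phase on the substituted carbon at nitrogen path, 29.9 kcal/mol, and that on the substituted carbon at oxygen path, 29.1 kcal/mol, are about the same.

What separates the two barriers? The barrier in electronic energy above the separated molecules at ωB97M-V/def2-TZVP//B3LYP-D3(BJ)/def2-SVP in the gas phase of the substituted carbon at oxygen path and that of the substituted carbon at nitrogen path lie 0.8 kcal/mol apart, which counts as about the same. For the choice between the forks, the substituted carbon at oxygen path and the substituted carbon at nitrogen path lie too close to name a winner.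

The barriers alone leave open what the two saddle points look like, so how far have the new bonds come? Bond orders are Wiberg bond orders in the IAO basis and charges are IAO charges, at B3LYP-D3(BJ)/def2-SVP. O3-C6 has made 21% of its change in bond order at the transition state of the substituted carbon at oxygen path, and N4-C2 has made 32% of its change in bond order. The other fork shows its own pair: O3-C2 has made 25% of its change in bond order at the transition state of the substituted carbon at nitrogen path, and N4-C6 has made 29% of its change in bond order. N4-C6 and O3-C2 are about equally far along at the transition state of the substituted carbon at nitrogen path. And where do the saddle points stand along the paths? The transition state is early in both paths.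

What do the reacting atoms carry at these points? The calculation has -0.28 e on O3 at the transition state of the substituted carbon at oxygen path, beside -0.26 e on O3 at the transition state of the substituted carbon at nitrogen path. At the nitrogen end, the charge on N4 at the transition state of the substituted carbon at nitrogen path, -0.15 e, and that at the transition state of the substituted carbon at oxygen path, -0.14 e, are about the same. The alkyne carbons show 0.01 e on C6 at the transition state of the substituted carbon at oxygen path and -0.19 e on C2. The other saddle point has -0.03 e on C6 at the transition state of the substituted carbon at nitrogen path and -0.15 e on C2.

And the two products? The reaction energy in electronic energy between the separate, relaxed molecules of the two sides at ωB97M-V/def2-TZVP//B3LYP-D3(BJ)/def2-SVP in the gas phase on the substituted carbon at nitrogen path, -45.0 kcal/mol, and that on the substituted carbon at oxygen path, -45.4 kcal/mol, are about the same.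

One check on the level remains: the barrier in electronic energy above the separated molecules at B3LYP-D3(BJ)/def2-SVP in the gas phase on the substituted carbon at nitrogen path, 24.6 kcal/mol, is higher than that on the substituted carbon at oxygen path, 23.4 kcal/mol.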